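Groups at the reacting atoms, as drawn: the alkyne `CN(C)C(=O)[C:4]#[C:3]C(F)(F)F` has a dimethylamide group on C4, attached through its carbonyl carbon, and a trifluoromethyl group on C3. The amide nitrogen carries two methyl groups, and the three fluorines share the one carbon bonded to C3. Neither alkyne carbon holds a hydrogen. The other molecule, `[Cl:7][C:1][Cl:5]`, is a single carbon, C1, holding two chlorines, Cl5 and Cl7, and bonded to nothing else.

The whole step: `[Cl:7][C:1][Cl:5].CN(C)C(=O)[C:4]#[C:3]C(F)(F)F>>CN(C)C(=O)[C:4]1=[C:3](C(F)(F)F)[C@:1]1([Cl:7])[Cl:5]`.

The step drawn here, read from left to right, is an addition of a singlet carbene to an alkyne (a cyclopropene forms).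

The left side has two molecules and the right side has one, `CN(C)C(=O)[C:4]1=[C:3](C(F)(F)F)[C:1]1([Cl:7])[Cl:5]`, which carries every atom of both. Its ring has three members, all of them carbon. Two bonds are new on the product side, C1-C4 and C1-C3. No bond is gone as drawn. C4-C3, a triple bond in the alkyne, stands as a double bond in the product. C1 has two neighbours on the left and four on the right: Cl5, Cl7, C3 and C4.

Reaction energies are differences between the separate, relaxed molecules of the two sides; electronic energies in the gas phase are used throughout; both levels are run on one set of geometries, from B3LYP-D3(BJ)/def2-SVP. For this step the calculation gives a reaction energy of -72.3 kcal/mol at B3LYP-D3(BJ)/def2-SVP and of -63.1 kcal/mol at B3LYP-D3(BJ)/def2-TZVP: a shift of +9.2 kcal/mol. For this class (239 counted steps), the shift has a median of +8.1 kcal/mol, eight of ten from +6.8 kcal/mol to +9.2 kcal/mol; this step is among those counted and lies at the upper end of that span. For a further step in this class, add 8.1 kcal/mol to its reaction energy at B3LYP-D3(BJ)/def2-SVP to estimate the one at B3LYP-D3(BJ)/def2-TZVP, with a margin of 1.3 kcal/mol, as far as that span reaches from the median; such a margin covers the move from one level to the other and says nothing of the error left at the second. For this step the rule yields -72.3 kcal/mol plus 8.1 kcal/mol, that is -64.2 kcal/mol, against -63.1 kcal/mol at B3LYP-D3(BJ)/def2-TZVP; 1.1 kcal/mol apart, inside the margin.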